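Start with the drawing, keeping an eye on the groups at the reacting atoms: `[H]/[N:4]=[CH:8]/C.C[C:2](C)=[CH:7]O>>C[C:2]1(C)[CH:7](O)[NH:4][CH:8]1C`. In this step, as in every member of its class, a carbon-carbon bond forms, a carbon-nitrogen bond forms, a carbon-carbon double bond becomes a single bond and a carbon-nitrogen double bond becomes a single bond; the members are steps that start from two molecules, all from a public data set and recomputed here. Membership goes by the changing bonds and by which of them share an atom, not by what else the molecules bear; the largest member has 10 non-hydrogen atoms.

One molecule is an imine: N4 carries one hydrogen and is double-bonded to C8, and C8 carries one hydrogen and a methyl group. The other is an enol: C2 carries two methyl groups and is double-bonded to C7, and C7 carries one hydrogen and the hydroxyl group. Neither molecule has a ring, and each brings one double bond to the step. Two bonds form: C2-C8 joins the dimethyl carbon of the enol to the methyl-bearing carbon of the imine, and C7-N4 joins the hydroxyl-bearing carbon to the nitrogen. C2-C7 drops to a single bond, and C8-N4 drops to a single bond. At the saddle point the reacting atoms form a ring of four atoms. The product holds a new four-membered ring with one nitrogen in it, closed through C2, C7, N4 and C8: C2 bears two methyl groups, C7 bears the hydroxyl group and one hydrogen, N4 bears one hydrogen, and C8 bears a methyl group and one hydrogen.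

On geometries from B3LYP-D3(BJ)/def2-SVP throughout: electronic energies in the gas phase, with barriers from the separated molecules. Between B3LYP-D3(BJ)/def2-SVP and ωB97M-V/def2-TZVP this step's barrier moves by +1.6 kcal/mol: from 61.4 kcal/mol to 63.0 kcal/mol. Eight of ten of the 85 steps of its class computed alike show a move between +1.2 kcal/mol and +4.6 kcal/mol, with a median of +2.7 kcal/mol: this step lies inside that span. Add the class's median to a barrier at B3LYP-D3(BJ)/def2-SVP: in eight of ten or more of these steps the sum lay within 1.9 kcal/mol of the barrier at ωB97M-V/def2-TZVP; on a next step of the class allow for as much. This step's own barriers, 61.4 kcal/mol at B3LYP-D3(BJ)/def2-SVP and 63.0 kcal/mol at ωB97M-V/def2-TZVP, differ by 1.6 kcal/mol; once the median is added the distance is 1.1 kcal/mol (the sum: 64.1 kcal/mol): within the allowance. This step belongs to the 85 steps counted.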